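`Cl[C:9]([CH:8]=[CH2:3])=[CH2:7].O=C/[CH:2]=[CH:1]/C(F)(F)F`

Let us begin with what stays the same in both reactions. The diene is `Cl[C:9]([CH:8]=[CH2:3])=[CH2:7]`, with chlorine on C9. The other partner carries a formyl group on C2 in both cases. C3-C2 and C7-C1 form, and C8-C9 rises to a double bond, while C3-C8, C9-C7 and C2-C1 each drop to a single bond. Each product is a cyclohexene with chlorine on C9, the formyl group on C2 and the varied group on C1. In both reactions the reacting atoms form a ring of six atoms, and the transition state is endo, with the formyl group s-cis to the reacting C2-C1 double bond.

What we change is one group, the one on C1: trifluoromethyl in `O=C/[CH:2]=[CH:1]/C(F)(F)F`, 2-furyl in `O=C/[CH:2]=[CH:1]/c1ccco1`. C1 is itself an atom that gains a bond, and the group sits directly on it. C2, the other end of that alkene, gains the second new bond. So we have some questions to put on the board. How high is the barrier for each member? Does the new bond at C1 respond to the swap, or the one next door at C2, or both? How evenly do the two bonds form?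

For the energies, energies are given in electronic energy at ωB97M-V/def2-TZVP//B3LYP-D3(BJ)/def2-SVP in the gas phase, unless something else is named, and a barrier is counted from the separated molecules. Now the swap itself: from the trifluoromethyl member to the 2-furyl member the barrier in electronic energy above the separated molecules at ωB97M-V/def2-TZVP//B3LYP-D3(BJ)/def2-SVP in the gas phase goes up by 4.6 kcal/mol, from 14.5 kcal/mol to 19.1 kcal/mol.

We turn to the transition states and take the bond at the changed atom to begin with. For the new bond at C1, C7-C1 at the transition state of the trifluoromethyl member, 2.13 Å, is shorter than that bond at the transition state of the 2-furyl member, 2.17 Å. Then we move one atom along to the bond at C2: C3-C2 at the transition state of the 2-furyl member, 2.31 Å, is shorter than that bond at the transition state of the trifluoromethyl member, 2.51 Å. Now we stay inside each structure and set its two new bonds against one another. C7-C1 at the transition state of the trifluoromethyl member, 2.13 Å, is shorter than C3-C2, 2.51 Å, and C7-C1 at the transition state of the 2-furyl member, 2.17 Å, is shorter than C3-C2, 2.31 Å.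

Distances are one view of these structures, and bonding is another. For that view, bond orders are Wiberg bond orders in the IAO basis, at B3LYP-D3(BJ)/def2-SVP. At the transition state of the trifluoromethyl member, C7-C1 is further along than C3-C2. What about the two new bonds as a pair? The mean share of their change in bond order that the two forming bonds have made at the transition state of the trifluoromethyl member, 32%, and that at the transition state of the 2-furyl member, 37%, are about the same. How evenly do they change? The synchronicity at the transition state of the 2-furyl member, 0.88, is larger than that at the transition state of the trifluoromethyl member, 0.69. Where on the path do these structures stand? The transition state is early in both members.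

Where does each step end? In the calculation, the reaction energy in electronic energy between the separate, relaxed molecules of the two sides at ωB97M-V/def2-TZVP//B3LYP-D3(BJ)/def2-SVP in the gas phase for the 2-furyl member, -41.9 kcal/mol, is higher than that for the trifluoromethyl member, -50.6 kcal/mol. What do the barriers look like with the method that gave the geometries? The barrier in electronic energy above the separated molecules at B3LYP-D3(BJ)/def2-SVP in the gas phase for the trifluoromethyl member, 6.8 kcal/mol, is lower than that for the 2-furyl member, 13.5 kcal/mol.

And the C3-C2 distance at the transition state, set beside the barrier?

In this pair the lower barrier in electronic energy above the separated molecules at ωB97M-V/def2-TZVP//B3LYP-D3(BJ)/def2-SVP in the gas phase goes with the longer C3-C2 distance at the transition state.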